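The methoxy member: `CO/[C:9]([CH:1]=[CH2:5])=[CH:10]/[CH:4]=[CH:2]\[CH3:3]>>CO[C:9](=[CH:1]/[CH3:5])/[CH:10]=[CH:4]\[CH:2]=[CH2:3]`. The ethyl member: `CC/[C:9]([CH:1]=[CH2:5])=[CH:10]/[CH:4]=[CH:2]\[CH3:3]>>CC[C:9](=[CH:1]/[CH3:5])/[CH:10]=[CH:4]\[CH:2]=[CH2:3]`.

One class holds both reactions shown: taken from left to right as drawn, either one is a [1,7]-sigmatropic hydrogen shift.

Both reactions share one seven-carbon chain, running C5, C1, C9, C10, C4, C2, C3, with the same labels on it. On the left-hand side of each, C3 is a methyl carbon bearing H3 at one end of the chain, C5 is a methylene end at the other, and the double bonds are C1-C5, C10-C9 and C2-C4. On the right-hand side, C5 is the methyl carbon and C3 the methylene end. The C5-H3 bond forms, and the C3-H3 bond is lost. C1-C5, C10-C9 and C2-C4 each drop to a single bond; C9-C1, C4-C10 and C3-C2 each rise to a double bond. The one changed group is the substituent on C9: methoxy, bound through oxygen, in the methoxy member, and ethyl in the ethyl member. On both sides it stands on C9, an atom whose carbon-carbon bonds change. C9 is separated from C5 by C1, and from C3 by C10, C4 and C2.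

A difference of 1.0 kcal/mol or less is too close to call; above that, the lower reaction energy is the more negative or less positive one; the four numbers rest on the structures optimised at B3LYP-D3(BJ)/def2-SVP; right-hand side less left-hand side, taken between the reactant and the product, each at its lowest located minimum: that is either member's reaction energy; only the level changes; the reaction energies stay electronic and in the gas phase.

The reaction energies at B3LYP-D3(BJ)/def2-SVP are 2.1 kcal/mol (the methoxy member) and 2.6 kcal/mol (the ethyl member): too close to call, the difference being 0.5 kcal/mol.

The methoxy member has a reaction energy of 2.5 kcal/mol at ωB97M-V/def2-TZVP, the ethyl member one of 0.8 kcal/mol; the two differ by 1.7 kcal/mol, with the ethyl member the lower.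

The ethyl member's reaction energy less the methoxy member's equals the energy of an exchange on paper, in which the ethyl member's reaction runs forwards and the methoxy member's backwards.

On going from B3LYP-D3(BJ)/def2-SVP to ωB97M-V/def2-TZVP the reaction energy of the methoxy member shifts by +0.4 kcal/mol, the one of the ethyl member by -1.8 kcal/mol; the difference between the two changes by 2.2 kcal/mol, from +0.5 kcal/mol to -1.7 kcal/mol.

Within the class (164 counted pairs from 66 reactions), the median sizes are 0.7 kcal/mol for the shift of a reaction energy and 1.2 kcal/mol for the change of a difference; in eight pairs out of ten the change stays at 2.3 kcal/mol or less; of 96 pairs with a lower member at B3LYP-D3(BJ)/def2-SVP, that member is still the lower at ωB97M-V/def2-TZVP in 80, the other one in none, and the call is too close in 16; the pairs counted for the class include this pair.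

In the case of one more pair from this class, no correction is applied: the difference at B3LYP-D3(BJ)/def2-SVP is taken over at ωB97M-V/def2-TZVP, and eight times out of ten that misses by 2.3 kcal/mol or less; in 80 of the 96 ranked pairs the lower member stays the same; here the difference is no steadier than a single reaction energy, whose median shift is 0.7 kcal/mol against 1.2 kcal/mol; the 2.3 kcal/mol reflects how the differences scatter, not how accurate either level is.

Carried over unchanged, this pair's difference would be off by 2.2 kcal/mol, within the 2.3 kcal/mol allowed; and a ranking is possible at ωB97M-V/def2-TZVP (the ethyl member lower) but not at B3LYP-D3(BJ)/def2-SVP.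

How often such an estimate holds was counted on some computed cases of the class; for further cases it may hold less often.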